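What does this step do to its atoms, and what margin should I keep on a further step of the same class?

Start with the groups on the reacting atoms in the drawing: `C[C:3](=[CH2:9])[C-:1](c1cccnc1)[N+:7](C)=[CH2:6]>>C[C:3]1=[C:1](c2cccnc2)[N:7](C)[CH2:6][CH2:9]1`. The step drawn here, read from left to right, is a 1,5-electrocyclisation of a C-vinyl azomethine ylide.

On the left, the reactant is an open chain that carries two formal charges. C1 holds the negative charge and a pyridine ring joined through a ring carbon, and it is bonded to both C3 and N7. N7 holds the positive charge and a methyl group, and it is double-bonded to C6, a methylene end. C3 holds a methyl group and is double-bonded to C9, the other methylene end.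

On the right, the product is a neutral five-membered ring with one nitrogen atom. Its ring runs from C1 through C3, C9, C6 and N7 back to C1. The new bond is C6-C9, which joins the two methylene ends and closes the ring. No pair of atoms bonded on the left stands unbonded on the right. N7-C6 drops to a single bond, and C3-C9 drops to a single bond. C1-C3 rises to a double bond, between the ring carbon with the pyridine ring and the ring carbon with the methyl group.

All energies are electronic energies in the gas phase; the geometries come from B3LYP-D3(BJ)/def2-SVP and stay the same at both levels; by reaction energy is meant the difference between the reactant and the product, each at its lowest located minimum. The reaction energy of this step is -43.4 kcal/mol at B3LYP-D3(BJ)/def2-SVP, -40.9 kcal/mol at B3LYP-D3(BJ)/def2-TZVP; that is a shift of +2.5 kcal/mol. Among the 169 steps counted for this class, the median shift is +2.8 kcal/mol, with eight of ten between +2.3 kcal/mol and +3.8 kcal/mol; this step, one of those counted, lies inside that span. For a further step of this class, add 2.8 kcal/mol to its reaction energy at B3LYP-D3(BJ)/def2-SVP to estimate the one at B3LYP-D3(BJ)/def2-TZVP; 1.0 kcal/mol is the margin (how far that span reaches from its median); the margin is on the shift between the two levels alone, not on how accurate either level is. This step by the rule: -43.4 kcal/mol plus 2.8 kcal/mol comes to -40.6 kcal/mol, against -40.9 kcal/mol at B3LYP-D3(BJ)/def2-TZVP; the two values lie 0.3 kcal/mol apart, inside the margin; without the median shift the two values lie 2.5 kcal/mol apart.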